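The forecaster thought at once of a sigmatropic shift running through a ring of six atoms. The starting material is `COC[C@H:6]([CH:7]=[CH2:2])[O:3][C:4]#[N:5]`, and it goes over into `COC/[CH:6]=[CH:7]\[CH2:2][N:5]=[C:4]=[O:3]`. Reading the two drawings side by side gives the bookkeeping. O3-C6 breaks and N5-C2 forms. C6-C7 and O3-C4 rise to double bonds, while C7-C2 drops to a single bond and C4-N5 drops from a triple to a double bond. The three allyl carbons C6, C7 and C2 and the three cyanate atoms O3, C4 and N5 make up the ring.

The forecaster reasoned that the isocyanate would be much more stable than the cyanate. It reasoned that the bond given up would be weak and that the bond made would be strong. From that driving force the forecaster expected a transition state lying toward the reactant side, with both partial bonds still long. The forecaster argued that the nitrogen end of the cyanate would be a poor donor, so it expected the new nitrogen-carbon contact to be the longer of the two. For the barrier the forecaster assumed that a shift of this kind would be easy in itself. It thought that the cis alkene in the product would call for a less than ideal arrangement of the ring, and that this would add some cost to the climb.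

Now to the optimised saddle point, taking geometry before energy. The breaking bond starts with O3-C6 at 1.47 Å at the reactant end of the path, and the calculation has O3-C6 at 2.02 Å at the transition state. On that distance, the forecast of 1.95 Å for O3-C6 came out 0.07 Å too short, which counts as a hit. The other partial bond is the one to nitrogen. Here the saddle point shows N5-C2 at 2.42 Å, against N5-C2 at 1.45 Å at the product end of the path. The blind forecast of 2.15 Å for N5-C2 at the transition state came out 0.27 Å too short.

Lengths tell where the atoms are; how much bonding is left between them is a separate question. A word on definitions: the charges are IAO charges and the bond orders are of Wiberg's kind, in the IAO basis, at B3LYP-D3(BJ)/def2-SVP. By that count, O3-C6 stands at 60% of its change in bond order at the transition state, and N5-C2 stands at 19% of its change in bond order. The computed average is the next thing to look at: on average the two forming and breaking bonds stand at 39% of their change in bond order. As for where the saddle point lies along the path, the blind forecast that the transition state would be early holds: the transition state is early.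

The energy remains. The convention comes before the value: barriers are counted from the reactant at its lowest located minimum; unless something else is named they are given in electronic energy, in the gas phase, at ωB97M-V/def2-TZVP//B3LYP-D3(BJ)/def2-SVP. For the overall change the calculation finds a reaction energy in electronic energy between the separate, relaxed molecules of the two sides at ωB97M-V/def2-TZVP//B3LYP-D3(BJ)/def2-SVP in the gas phase that comes to -25.0 kcal/mol. The climb to the six-membered saddle point comes out as a barrier of 20.2 kcal/mol in electronic energy above the reactant at its lowest located minimum at ωB97M-V/def2-TZVP//B3LYP-D3(BJ)/def2-SVP in the gas phase. Set against this number, the blind forecast of 23.0 kcal/mol for the barrier in electronic energy above the reactant at its lowest located minimum at ωB97M-V/def2-TZVP//B3LYP-D3(BJ)/def2-SVP in the gas phase came out 2.8 kcal/mol too high.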